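A methyl ester group and an acetoxy group sit on neighbouring carbons of the bicycle on the left of this reaction: `COC(=O)[C:3]1=[C:1](OC(C)=O)[C@H:9]2O[C@@H:7]1[CH:2]=[CH:8]2>>COC(=O)[C:3]#[C:1]OC(C)=O.o1[cH:9][cH:8][cH:2][cH:7]1`. The step drawn here, read from left to right, is a retro-Diels-Alder loss of an alkyne from a 7-oxanorbornadiene to a furan.

Which atom bears which group? C3 carries the methyl ester group through its carbonyl carbon, and C1 carries the acetoxy group through its oxygen. A double bond joins C3 and C1, and neither of these two carbons bears a hydrogen.

How is the bicycle `COC(=O)[C:3]1=[C:1](OC(C)=O)[C@@H:9]2[CH:8]=[CH:2][C@H:7]1O2` built? The carbons C1, C3, C7, C2, C8 and C9 make up a six-membered ring. One oxygen bridges C7 and C9, and each of these two bridgehead carbons bears one hydrogen. C7 is bonded to C3 and C2, and C9 is bonded to C1 and C8. The other double bond of the bicycle is C8-C2, whose two carbons bear one hydrogen each. The oxygen bridge divides the bicycle into two five-membered rings that share it: one runs through C7, C2, C8 and C9, the other through C7, C3, C1 and C9.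

Which bonds break? Two do, C9-C1 and C7-C3, and each joins a bridgehead carbon to a carbon of the substituted double bond. No new bond forms between atoms that were apart.

What comes away? C3-C1 rises to a triple bond in the alkyne `COC(=O)[C:3]#[C:1]OC(C)=O`, which has the methyl ester group at C3 and the acetoxy group at C1. In the furan `[cH:2]1[cH:8][cH:9]o[cH:7]1`, C9-C8 and C2-C7 rise to double bonds and C8-C2 drops to a single bond, in a five-membered ring closed by the oxygen.

Electronic energies in the gas phase, barriers from the reactant at its lowest located minimum; both levels on geometries from B3LYP-D3(BJ)/def2-SVP.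

At B3LYP-D3(BJ)/def2-SVP this step's barrier is 42.9 kcal/mol, at B3LYP-D3(BJ)/def2-TZVP 40.7 kcal/mol: a move by -2.2 kcal/mol.

Over 153 steps of the class, computed alike, that change has a median of -1.6 kcal/mol; its middle eight tenths run from -2.4 kcal/mol to -1.2 kcal/mol: this step lies inside that span.

A next step of this class computed alike: its barrier at B3LYP-D3(BJ)/def2-SVP plus the class's median, give or take 0.8 kcal/mol, is what to expect at B3LYP-D3(BJ)/def2-TZVP: it held in eight of ten or more of these steps.

On this step itself 42.9 kcal/mol with the median added gives 41.3 kcal/mol, 0.6 kcal/mol from the 40.7 kcal/mol at B3LYP-D3(BJ)/def2-TZVP: within that allowance. On the same geometries the more reliable ωB97M-V/def2-TZVP gives this step a barrier of 49.8 kcal/mol.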